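The ring we want on the board is the one the reacting atoms form at the saddle point of `CO/[CH:8]=[CH:5]/[CH:9]=[CH:3]/C.C[C:6]#[C:4]C#N>>CO[C@H:8]1[CH:5]=[CH:9][C@@H:3](C)[C:6](C)=[C:4]1C#N`: six atoms, C3, C9, C5, C8, C4 and C6. As drawn, from left to right, this step is a Diels-Alder reaction with an alkyne as the dienophile. Let us read the drawing slowly. On the left, the chain runs C8, C5, C9, C3, with its double bonds at C5-C8 and C3-C9; C8 carries the methoxy group and C3 a methyl group. The partner has its triple bond at C6-C4, with a methyl group on C6 and the cyano group on C4. On the right stands a six-membered ring. C3-C6 and C8-C4 are the two new bonds, C9-C5 rises to a double bond, and C3-C9 and C5-C8 drop to single bonds. C6-C4 is drawn as a double bond in the product.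

The saddle point and the minima on both sides are optimised at B3LYP-D3(BJ)/def2-SVP, and every other level we discuss is a single point on those geometries. So we have some open questions. How high is the barrier at the level of the geometries? What does the reaction energy come to? How far do both numbers differ from level to level?

The level is B3LYP-D3(BJ)/def2-SVP in the gas phase, the energies are given in electronic energy and a barrier is counted from the separated molecules, unless something else is named. The calculation gives a 15.4 kcal/mol barrier above the separated molecules, in electronic energy at B3LYP-D3(BJ)/def2-SVP in the gas phase. The step as a whole comes out with a reaction energy that comes to -53.7 kcal/mol between the separate, relaxed molecules of the two sides, in electronic energy at B3LYP-D3(BJ)/def2-SVP in the gas phase.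

We begin the round with a change of basis set alone, and this single point yields a 14.7 kcal/mol barrier above the separated molecules, in electronic energy at B3LYP-D3(BJ)/6-31G(d)//B3LYP-D3(BJ)/def2-SVP in the gas phase. Beside it we write a reaction energy that comes to -55.4 kcal/mol between the separate, relaxed molecules of the two sides, in electronic energy at B3LYP-D3(BJ)/6-31G(d)//B3LYP-D3(BJ)/def2-SVP in the gas phase. Going from B3LYP-D3(BJ)/def2-SVP to B3LYP-D3(BJ)/6-31G(d)//B3LYP-D3(BJ)/def2-SVP, in electronic energy in the gas phase, moves the barrier, counted from the separated molecules, by 0.7 kcal/mol: the two values count as about the same.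

Now comes a change of method on the original basis set, which brings a 14.3 kcal/mol barrier above the separated molecules, in electronic energy at PBE0-D3(BJ)/def2-SVP//B3LYP-D3(BJ)/def2-SVP in the gas phase. For the two sides of the step we note a reaction energy that comes to -62.8 kcal/mol between the separate, relaxed molecules of the two sides, in electronic energy at PBE0-D3(BJ)/def2-SVP//B3LYP-D3(BJ)/def2-SVP in the gas phase. Going from B3LYP-D3(BJ)/def2-SVP to PBE0-D3(BJ)/def2-SVP//B3LYP-D3(BJ)/def2-SVP, in electronic energy in the gas phase, lowers the barrier, counted from the separated molecules, by 1.1 kcal/mol.

Next we try another method, taken with the basis set of our first single point, and the board gets an 18.6 kcal/mol barrier above the separated molecules, in electronic energy at M06-2X/6-31G(d)//B3LYP-D3(BJ)/def2-SVP in the gas phase. Its partner entry is a reaction energy that comes to -58.9 kcal/mol between the separate, relaxed molecules of the two sides, in electronic energy at M06-2X/6-31G(d)//B3LYP-D3(BJ)/def2-SVP in the gas phase. Going from B3LYP-D3(BJ)/def2-SVP to M06-2X/6-31G(d)//B3LYP-D3(BJ)/def2-SVP, in electronic energy in the gas phase, raises the barrier, counted from the separated molecules, by 3.2 kcal/mol.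

We keep that method, change the basis set again, and arrive at a 19.8 kcal/mol barrier above the separated molecules, in electronic energy at M06-2X/6-311+G(d,p)//B3LYP-D3(BJ)/def2-SVP in the gas phase. Under it goes a reaction energy that comes to -55.4 kcal/mol between the separate, relaxed molecules of the two sides, in electronic energy at M06-2X/6-311+G(d,p)//B3LYP-D3(BJ)/def2-SVP in the gas phase. Going from B3LYP-D3(BJ)/def2-SVP to M06-2X/6-311+G(d,p)//B3LYP-D3(BJ)/def2-SVP, in electronic energy in the gas phase, raises the barrier, counted from the separated molecules, by 4.4 kcal/mol.

One level remains, with a method and a basis set of its own, and its single point yields a 22.9 kcal/mol barrier above the separated molecules, in electronic energy at ωB97X-D/def2-TZVP//B3LYP-D3(BJ)/def2-SVP in the gas phase. The two sides of the step there give a reaction energy that comes to -55.2 kcal/mol between the separate, relaxed molecules of the two sides, in electronic energy at ωB97X-D/def2-TZVP//B3LYP-D3(BJ)/def2-SVP in the gas phase. Going from B3LYP-D3(BJ)/def2-SVP to ωB97X-D/def2-TZVP//B3LYP-D3(BJ)/def2-SVP, in electronic energy in the gas phase, raises the barrier, counted from the separated molecules, by 7.5 kcal/mol.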